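`C[C@@H:8]1[CH:7]=[C:3](Cl)[CH2:5][S:4]1(=O)=O>>C/[CH:8]=[CH:7]/[C:3](Cl)=[CH2:5].O=[S:4]=O`

`CC(=O)[C:3]1=[CH:7][C@H:8](C)[S:4](=O)(=O)[CH2:5]1>>CC(=O)[C:3](/[CH:7]=[CH:8]/C)=[CH2:5].O=[S:4]=O`

As drawn, from left to right, either reaction is a cheletropic loss of sulfur dioxide from a 3-sulfolene to a diene.

In the chloro member and the acetyl member alike, the reactant is a five-membered ring of four carbons and one sulfur: S4, C5, C3, C7 and C8. S4 carries two oxygen atoms and is bonded to the methylene carbon C5 and to C8, a stereocentre that bears a methyl group and one hydrogen. The ring double bond runs between C3 and C7. The reacting bonds are the same in the two members. C8-S4 breaks and C5-S4 breaks, and S4 leaves with its two oxygen atoms. C7-C3 drops to a single bond. C8-C7 rises to a double bond, and C3-C5 rises to a double bond. The products are sulfur dioxide and an open-chain conjugated diene, with C5 as its methylene end, the methyl group on C8, and the C8-C7 double bond drawn trans. The one group that is changed sits on C3: a chlorine atom in the chloro member, and an acetyl group, bonded through its carbonyl carbon, in the acetyl member. C3 neither forms nor breaks a bond as drawn, though its bonds to C5 and C7 change in order. C3 is bonded directly to C5, one of the two carbons whose bond to S4 breaks. The group stays on C3 in the diene.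

A barrier means, for both members, the height above the reactant at its lowest located minimum; the numbers compared are electronic energies at B3LYP-D3(BJ)/def2-SVP; no structure is optimised anew in the solvent model: the geometries are the gas-phase ones; two barriers that lie 1.0 kcal/mol or less apart count as too close to call. In the gas phase the calculation gives 19.2 kcal/mol for the chloro member and 19.2 kcal/mol for the acetyl member; no gap shows to the tenth: too close to call. For the chloro member the barrier in a conductor-like polarizable continuum model of acetonitrile is 19.2 kcal/mol, for the acetyl member it is 20.5 kcal/mol; between the two lies a gap of 1.3 kcal/mol, the chloro member being the lower. Set against the gas phase, the conductor-like model of acetonitrile moves the chloro member's barrier by 0.0 kcal/mol and the acetyl member's by +1.3 kcal/mol; the gap, the acetyl member's barrier less the chloro member's, goes from 0.0 kcal/mol to +1.3 kcal/mol: a move of 1.3 kcal/mol. Over 397 counted pairs, made of 293 reactions of this class, by size, the median move is 0.9 kcal/mol for a barrier and 0.7 kcal/mol for a gap, and eight gaps of ten move by 1.5 kcal/mol or less; 225 of the pairs have a gap that is called in the gas phase: in the conductor-like model of acetonitrile the order is kept in 173 of these, turned round in 1 and too close to call in 51; this pair is one of those counted. Should a further pair of this class come up, the gap in the conductor-like model of acetonitrile is usually found within 1.5 kcal/mol of the gap in the gas phase; a single barrier moves further, though by less than twice as much: 0.9 kcal/mol in the median against 0.7 kcal/mol; how true the continuum model is lies outside these numbers. The gap of this pair moves by 1.3 kcal/mol, which lies within the 1.5 kcal/mol of eight in ten; in the gas phase the two are too close to call; in the conductor-like model of acetonitrile the chloro member has the lower barrier.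

How often such an estimate holds was counted on some computed cases of the class; for further cases it may hold less often.

With the geometries unchanged, a better level, ωB97M-V/def2-TZVP, gives gas-phase barriers of 32.9 kcal/mol for the acetyl member and 32.4 kcal/mol for the chloro member.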